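Student: When water adds across the double bond between nitrogen and the methylene carbon, what do the atoms and bonds look like along the way?

Tutor: Here is the whole step with labels on the reacting atoms: `N/C(C[N:5]=[CH2:8])=N\O.[OH2:3]>>N/C(C[N:5]([OH:3])[CH3:8])=N\O`. One molecule is an amidoxime whose methylene group carries an imine nitrogen, and that nitrogen is doubly bonded to a terminal methylene carbon. The other molecule is water. In the product the nitrogen bears a hydroxyl group and a methyl group. Reading the two sides against each other, C8-H3 forms, N5-O3 forms and O3-H3 breaks. The reacting atoms form a ring of four atoms at the transition state. For the imine and the water molecule, at the reactant end of the path the two partners lie side by side in one complex.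

Atom by atom, the IAO charge, at B3LYP-D3(BJ)/def2-SVP, in e at the reactant end of the path, then at the transition state, then at the product end: H3 0.33, 0.27, 0.14; O3 -0.69, -0.64, -0.47; N5 -0.23, -0.05, -0.09; C8 -0.08, -0.33, -0.27.

C8 is the terminal carbon of the imine, a methylene end in the reactant and the methyl carbon of the product, and it is the atom to which the hydrogen of water becomes bonded. In the calculation, on the way to the transition state C8 has become more negative by 0.25 e: the largest such shift among the named atoms. Its neighbour N5 is the imine nitrogen, held on its other side by the methylene group that leads to the amidoxime carbon, and it is the atom that receives the hydroxyl oxygen. The computed charges show that among the named atoms N5 has become more positive by 0.18 e on the way to the transition state, more than any other. Both of these atoms belong to the imine molecule, while H3 and O3 belong to water. Counting each molecule as a whole, neither partner's net charge reaches 0.05 e at the transition state.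

Bond by bond, the Wiberg order (IAO basis, at B3LYP-D3(BJ)/def2-SVP) at these three places: C8-H3 0.00, 0.54, 0.96; N5-O3 0.05, 0.51, 0.95; O3-H3 0.89, 0.31, 0.00; C8-N5 1.98, 1.29, 1.02.

The oxygen-hydrogen bond of water and the two new bonds to the imine atoms make up three sides of the four-membered ring; the fourth side is the bond between carbon and nitrogen, drawn double in the imine and single in the hydroxylamine product. Over the bonds that form or break (C8-H3, N5-O3 and O3-H3), and not over those that only change their order, the synchronicity at the transition state comes to 0.94; at 1 all of them would have gone through the same share of their change in bond order.

For the addition of the hydroxyl group to nitrogen and of hydrogen to the methylene carbon, the calculation gives a barrier in electronic energy above the separated molecules at ωB97M-V/def2-TZVP//B3LYP-D3(BJ)/def2-SVP in the gas phase that comes to 78.0 kcal/mol.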